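Start with the bonds: in `c1cc([C:3]([CH:5]=[CH2:1])=[N+:2]=[N-:4])co1>>c1cc([C:3]2=[CH:5][CH2:1][N:4]=[N:2]2)co1` we have to make C1-N4, and the drawing shows no bond that breaks outright. The step drawn here, read from left to right, is a 1,5-electrocyclisation of a vinyldiazo compound to a 3H-pyrazole.

Let us read the atoms on the board. C3 carries three things: the furan ring, the vinyl group and the diazo nitrogens. N2 is the inner nitrogen, with the formal plus charge, and N4 is the terminal one, with the formal minus charge. Along the vinyl group, C5 holds one hydrogen and C1 is the methylene end. The product `[CH:5]1=[C:3](c2ccoc2)[N:2]=[N:4][CH2:1]1` carries a five-membered ring with two adjacent nitrogens. Comparing the two drawings, we see that C1-C5 and C3-N2 drop to single bonds and C5-C3 rises to a double bond. N2-N4 is drawn double on both sides.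

So we have some questions for the board. How far apart are C1 and N4 at the saddle point? How much of the new bond exists there, and where do the neighbouring bonds stand? Does charge pass between the two ends that meet?

We take the distance to begin with. The optimised saddle point has C1-N4 measuring 2.23 Å at the transition state, and the closed ring has C1-N4 measuring 1.47 Å at the product end of the path.

The charges are IAO charges and the bond orders are of Wiberg's kind, in the IAO basis, at B3LYP-D3(BJ)/def2-SVP. For the new bond we find a bond order of 0.43 for C1-N4 at the transition state, and C1-N4 stands at 38% of its change in bond order. Along the chain, the same structure carries a bond order of 1.39 for C5-C3, a bond order of 1.46 for C1-C5 and a bond order of 2.13 for N2-N4. This is an early transition state, and the path runs in one stage.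

Now we turn to the two ends that meet. The reactant carries a charge of -0.32 e on C1 at the reactant end of the path and a charge of -0.11 e on N4. The saddle point carries a charge of -0.33 e on C1 at the transition state and a charge of -0.09 e on N4.

That leaves the energy. The level is ωB97M-V/def2-TZVP//B3LYP-D3(BJ)/def2-SVP in the gas phase and the energies are given in electronic energy, unless something else is named; a barrier is counted from the minimum at the reactant end of the path. How high is the climb from the open chain? The calculation gives a barrier of 23.8 kcal/mol in electronic energy above the minimum at the reactant end of the path at ωB97M-V/def2-TZVP//B3LYP-D3(BJ)/def2-SVP in the gas phase. Does a surrounding continuum move that figure? We try two of them. Going from the gas phase to the SMD (solvation model based on density) continuum model of acetonitrile at B3LYP-D3(BJ)/def2-SVP, in electronic energy, moves the barrier, counted from the reactant at its lowest located minimum, by 0.9 kcal/mol, which counts as about the same. Going from the gas phase to the SMD (solvation model based on density) continuum model of toluene at B3LYP-D3(BJ)/def2-SVP, in electronic energy, moves the barrier, counted from the reactant at its lowest located minimum, by 0.6 kcal/mol, which counts as about the same.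

And where does the step end, once the ring is closed? The path finishes with a -17.5 kcal/mol reaction energy in electronic energy between the minima at the two ends of the path at ωB97M-V/def2-TZVP//B3LYP-D3(BJ)/def2-SVP in the gas phase.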